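In `Cc1ccc([N:4]=[N+:6]=[N-:3])cc1.CO[C:2]#[CH:9]>>CO[c:2]1[n:3][n:6][n:4](-c2ccc(C)cc2)[cH:9]1`, the methoxy member, two bonds have to form, N4-C9 and N3-C2, and no bond is drawn as breaking. N4 is the nitrogen on the aryl ring, N3 the terminal nitrogen, and N6 the one between them. The product `COc1cn(-c2ccc(C)cc2)nn1` has a five-membered ring holding three nitrogen atoms and two carbon atoms.

The methyl member, `Cc1ccc([N:4]=[N+:6]=[N-:3])cc1.C[C:2]#[CH:9]>>Cc1ccc(-[n:4]2[n:6][n:3][c:2](C)[cH:9]2)cc1`, differs in one group. The partner `[CH:9]#[C:2]OC` of the methoxy member gives way to `[CH:9]#[C:2]C`, and the aryl partner stays as it is. The varied group stands directly on C2, an atom that gains a bond, N3-C2. C9, the other alkyne carbon, carries its hydrogen in both members.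

Three questions are open. What does this exchange on C2 do to the barrier? Does it pull N3-C2 ahead of N4-C9 at the transition state? And where does each member end?

The barrier comes up for answer now. Energies are given in electronic energy at ωB97M-V/def2-TZVP//B3LYP-D3(BJ)/def2-SVP in the gas phase and a barrier is counted from the separated molecules, unless something else is named. In the calculation, from the methyl member to the methoxy member the barrier in electronic energy above the separated molecules at ωB97M-V/def2-TZVP//B3LYP-D3(BJ)/def2-SVP in the gas phase goes up by 1.2 kcal/mol, from 21.1 kcal/mol to 22.3 kcal/mol.

Next comes the transition state of each member, and the bond to look at is N3-C2, the one that ends on the carbon bearing the varied group. By bond order is meant the Wiberg bond order in the IAO basis, at B3LYP-D3(BJ)/def2-SVP. Has N3-C2 moved away from its partner bond N4-C9 in either member? At the transition state of the methoxy member, N4-C9 and N3-C2 are about equally far along, and at the transition state of the methyl member, N3-C2 and N4-C9 are about equally far along.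

Where on the path does the saddle point stand? Here the transition state is early in both members. The two structures can also be set side by side, bond by bond: the two members are about the same in the mean share of their change in bond order that the two forming bonds have made, the share of its change in bond order that N4-C9 has made, the share of its change in bond order that N3-C2 has made and the synchronicity, all at the transition state.

That leaves the end of the step. In both products N4 bears the aryl ring, C9 its hydrogen and C2 the varied group. For these two closed rings, the reaction energy in electronic energy between the separate, relaxed molecules of the two sides at ωB97M-V/def2-TZVP//B3LYP-D3(BJ)/def2-SVP in the gas phase for the methoxy member, -80.1 kcal/mol, is lower than that for the methyl member, -71.2 kcal/mol.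

One further view of the two barriers comes from the method that supplied the geometries: the barrier in electronic energy above the separated molecules at B3LYP-D3(BJ)/def2-SVP in the gas phase for the methyl member, 15.3 kcal/mol, and that for the methoxy member, 15.6 kcal/mol, are about the same.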